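Note to self, start with the groups in `CC[CH:6]=[N+:1]=[N-:9].COC(=O)[C:3]#[C:4]C(F)(F)F>>CC[C@@H:6]1[N:1]=[N:9][C:4](C(F)(F)F)=[C:3]1C(=O)OC`: C6 carries an ethyl group and one hydrogen, C3 carries the methyl ester group, and C4 carries the trifluoromethyl group.

Now the two molecules one at a time. In the diazo compound `CC[CH:6]=[N+:1]=[N-:9]` a double bond joins C6 to N1 and a double bond joins N1 to N9 as drawn, with the formal positive charge on N1 and the formal negative charge on N9. In the alkyne `COC(=O)[C:3]#[C:4]C(F)(F)F` the triple bond joins C3 and C4, and each of these two carbons has one group on it and no hydrogen. The ester group stands on one end of the triple bond and the trifluoromethyl group on the other, so the two ends of the alkyne are different and the pairing matters.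

Which end of the chain goes to which alkyne carbon? The product `CC[C@@H:6]1[N:1]=[N:9][C:4](C(F)(F)F)=[C:3]1C(=O)OC` says it as drawn: C6 is bonded to C3, the carbon with the ester group, and N9 is bonded to C4, the carbon with the trifluoromethyl group. So C6-C3 forms and N9-C4 forms, two new bonds in the same step, and N1 stands between the two ends and takes on no new neighbour.

The product ring has five members as drawn, running C6, N1, N9, C4, C3 and back to C6. C6 now has four single bonds, to N1, C3, the ethyl group and its hydrogen, and it is drawn as a stereocentre. C3-C4 drops to a double bond inside that ring, and both groups stay where they were, the ester on C3 and the trifluoromethyl on C4. The formal charges on N1 and N9 are gone from the drawing.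

At the saddle point the reacting atoms form a ring of five atoms.

Each number in a solvent rests on single points at the gas-phase geometries, in electronic energy at B3LYP-D3(BJ)/def2-SVP, and is set against the gas phase; the barrier is counted from the complex of the two partners; up to 0.5 kcal/mol counts as about the same. The calculation gives the step a barrier of 8.8 kcal/mol in the gas phase. In the conductor-like model acetonitrile lowers the barrier by 1.2 kcal/mol and toluene lowers it by 0.7 kcal/mol. In SMD acetonitrile lowers the barrier by 1.2 kcal/mol and toluene lowers it by 0.4 kcal/mol: the second counts as about the same as in the gas phase. For each solvent the two continuum models, the conductor-like one and SMD, give barriers within 0.5 kcal/mol of each other. Charges are IAO charges. The labelled atoms are C6, N1 and N9 of the diazo chain and C3 and C4 of the alkyne: C6-C3 and N9-C4 are the new bonds, C6-N1 drops to a single bond, C3-C4 drops to a double bond, and N1-N9 is drawn double on both sides. Signs aside, the labelled atoms bear 0.16 e less charge at the transition state than at the reactant end of the path. Take 100 steps computed alike whose labelled atoms bear over 0.10 e less charge, signs aside, at the transition state: acetonitrile in the conductor-like model lowers the barrier in 31 of them, leaves it about the same in 35 and raises it in 34; this step is among the 31 with the lower barrier; in SMD acetonitrile lowers this step's barrier.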